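On seeing `C/[N:4]=[C:9](O)/[C:2](C)=[C:3](/C)N>>C[N:4]1[C:9](O)=[C:2](C)[C:3]1(C)N`, the forecaster thought of a ring closure. What does the drawing itself say? On the left, N4 carries a methyl group and is double-bonded to C9. C9 carries the hydroxy group and is joined to C2. C2 carries a methyl group and is double-bonded to C3, and C3 carries a methyl group and the amino group. On the right, N4, C9, C2 and C3 make up a ring of four atoms. C3-N4 forms, C2-C3 drops to a single bond, C9-C2 rises to a double bond and C9-N4 drops to a single bond.

Three things remain to be asked: how high the climb is, how long the new bond is at the saddle point, and where on the path that point sits. The forecaster reasoned that a four-membered ring with an internal double bond would make the closure strongly uphill. It judged that the barrier would be of the size typical for forming a small ring by electrocyclization. The forecaster expected a saddle point clearly late on the path, given that uphill course. The forecaster argued that the forming bond would already be short at that point. It reasoned that a carbon-nitrogen bond should be shorter than a carbon-carbon one, and that the distance should lie below the all-carbon case.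

Each of these claims needs a number behind it. A sceptic asks for the ends of the path before anything else. What follows is electronic energy at M06-2X/def2-TZVP on geometries from B3LYP-D3(BJ)/def2-SVP in the gas phase wherever nothing else is named, with each barrier counted from the minimum at the reactant end of the path. The calculation assigns the closure a reaction energy of 26.1 kcal/mol in electronic energy between the minima at the two ends of the path at M06-2X/def2-TZVP//B3LYP-D3(BJ)/def2-SVP in the gas phase. What stands between those two minima? The path has a single stage. How high is the climb? In the calculation the closure has a barrier in electronic energy above the minimum at the reactant end of the path at M06-2X/def2-TZVP//B3LYP-D3(BJ)/def2-SVP in the gas phase that comes to 48.6 kcal/mol. The blind forecast of 42.0 kcal/mol for the barrier in electronic energy above the minimum at the reactant end of the path at M06-2X/def2-TZVP//B3LYP-D3(BJ)/def2-SVP in the gas phase was 6.6 kcal/mol too low.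

The second question concerns the new bond between the two ends of the chain. The optimised structures have C3-N4 measuring 1.56 Å at the product end of the path, with C3-N4 measuring 2.17 Å at the transition state. The forecast of 2.05 Å for C3-N4 was 0.12 Å too short, which counts as a hit.

The third question needs a measure beyond distance, and here the bond orders are of Wiberg's kind, in the IAO basis and the charges are IAO charges, at B3LYP-D3(BJ)/def2-SVP. What do the two atoms of the new bond carry? The calculation has C3 with a charge of 0.17 e at the reactant end of the path and C3 with a charge of 0.29 e at the transition state. Its partner shows N4 with a charge of -0.38 e at the reactant end of the path and N4 with a charge of -0.40 e at the transition state. And the four bonds that change? The two that meet at C3 show a bond order of 0.33 for C3-N4 and a bond order of 1.10 for C2-C3. The two that meet at C9 show a bond order of 1.38 for C9-C2 and a bond order of 1.40 for C9-N4. What share of its journey has the new bond made? C3-N4 stands at 34% of its change in bond order. That leaves the position of the saddle point on the path. The blind forecast that the transition state would be late does not hold: the saddle point is early.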